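`FC(F)(F)[C:8]1=[C:5](C(F)(F)F)[C@@H:2]2O[C@H:4]1[CH:1]=[CH:6]2>>FC(F)(F)[C:8]#[C:5]C(F)(F)F.o1[cH:2][cH:6][cH:1][cH:4]1`

`N#Cc1cccc([C@:2]23O[C@H:4]([CH:1]=[CH:6]2)[C:8](C(F)(F)F)=[C:5]3C(F)(F)F)c1>>N#Cc1cccc(-[c:2]2o[cH:4][cH:1][cH:6]2)c1.FC(F)(F)[C:8]#[C:5]C(F)(F)F`

The pair shown is made of two reactions of a single class: from left to right as drawn, a retro-Diels-Alder loss of an alkyne from a 7-oxanorbornadiene to a furan each time.

A hydrogen on C2 in the hydrogen member, a 3-cyanophenyl group on C2 in the 3-cyanophenyl member: this is the single change between the two structures. The left-hand side of each reaction is one bicyclic molecule. Its bridgehead atoms C2 and C4 are joined by a ring oxygen and by two carbon bridges, one through C6 and C1 with the double bond C6-C1, the other through C5 and C8 with the double bond C8-C5. C5 and C8 each carry a trifluoromethyl group. The right-hand side is two molecules: a furan, whose five-membered ring holds the oxygen, C2, C6, C1 and C4, and an alkyne with a trifluoromethyl group on each of C8 and C5. In both reactions two bonds break, C2-C5 and C4-C8. In the furan ring, written with localised bonds, C2-C6 rises to a double bond, C1-C4 rises to a double bond and C6-C1 drops to a single bond. C8-C5 rises to a triple bond. The changed group stands directly on an atom whose bonds change. On the left-hand side, C2 is a bridgehead that holds C2-C5; on the right-hand side, C2 is a furan ring carbon next to the oxygen. In the 3-cyanophenyl member, a carbon of the benzene ring is bonded to C2, and the cyano group stands further off, meta to that carbon. The group ends on the furan in that member, and the alkyne carries no part of it.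

The four numbers rest on the structures optimised at B3LYP-D3(BJ)/def2-SVP, on which the harmonic frequencies are computed at the same level; neither the level nor the medium changes: each number is a reaction energy at B3LYP-D3(BJ)/def2-SVP in the gas phase; a reaction energy is, for both members, the difference between the separate, relaxed molecules of the two sides, left-hand side subtracted from right-hand side; reaction energies are ranked with their signs, the more negative being the lower, and not ranked at 1.0 kcal/mol or less apart; each free energy is that of ideal gases at 1 atm and 298.15 K; one molecule ends as two in both reactions: translation and rotation are gained at the cost of vibration, a gain of entropy that the free energy counts and the electronic energy does not.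

The hydrogen member's reaction energy in electronic energy amounts to 23.4 kcal/mol, the 3-cyanophenyl member's to 19.7 kcal/mol: the 3-cyanophenyl member is lower in reaction energy by 3.7 kcal/mol.

The reaction energies in free energy are 7.7 kcal/mol (the hydrogen member) and 2.6 kcal/mol (the 3-cyanophenyl member); the difference comes to 5.1 kcal/mol, and the lower value belongs to the 3-cyanophenyl member.

Subtracting the hydrogen member's reaction energy from the 3-cyanophenyl member's gives the energy of a formal exchange: the 3-cyanophenyl member's reaction forwards, the hydrogen member's backwards.

The hydrogen member's reaction energy shifts by -15.7 kcal/mol between electronic energy and free energy; the 3-cyanophenyl member's shifts by -17.1 kcal/mol; that takes the difference from -3.7 kcal/mol to -5.1 kcal/mol: a change of 1.4 kcal/mol.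

The count for this class covers 202 pairs built from 157 reactions: a pair's difference changes by a median of 0.3 kcal/mol, against 15.3 kcal/mol for a reaction energy alone, both as sizes; in eight pairs out of ten the change is 1.3 kcal/mol or less; 108 pairs can be ranked in electronic energy, and in free energy the ranking is unchanged in 94, reversed in none and lost, as too close, in 14; this pair was itself counted.

If a further pair from the class is to be judged, estimate the difference in free energy by the one in electronic energy; eight times out of ten the two lie within 1.3 kcal/mol; in 94 of the 108 ranked pairs the lower member stays the same; one reaction energy alone shifts by 15.3 kcal/mol in the median, at least double the 0.3 kcal/mol of a difference; whether the harmonic treatment is right in itself, these counts do not say.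

In this pair the difference changes by 1.4 kcal/mol, outside the rule's 1.3 kcal/mol; the 3-cyanophenyl member stays the lower member, in electronic energy and in free energy.

How often such an estimate holds was counted on some computed cases of the class; for further cases it may hold less often.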